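The step `O=[C:4]=[CH:8]Cl.O=[N+]([O-])c1cccc([CH:5]=[O:9])c1>>O=[N+]([O-])c1cccc([C@@H:5]2[C@@H:8](Cl)[C:4](=O)[O:9]2)c1` requires two new bonds, C8-C5 and C4-O9, and it breaks none. Two existing double bonds supply the electrons for them: C8-C4 drops to a single bond, and C5-O9 drops to a single bond. The partner on the left is chloroketene. Its carbon C4 carries two double bonds, one to the unlabelled oxygen and one to C8, and C8 carries one hydrogen and the chlorine. The partner on the right is an aromatic aldehyde. Its formyl carbon C5 is doubly bonded to O9 and bears one hydrogen, and the nitro group stands meta to the formyl group on the aryl ring. Each partner supplies a two-atom unit, C4 and C8 from the ketene, C5 and O9 from the aldehyde. Walking round the product from C4, one passes C8, C5 and O9 and returns to C4, so a four-membered ring closes. This ring is a lactone, and C4 retains its double bond to the unlabelled oxygen. Counting neighbours gives the same result: C8 and C5 each start with three and end with four, C4 starts with two and ends with three, and O9 starts with one and ends with two. Both C8 and C5 are stereocentres in the product as drawn. No atom leaves, and the product holds every atom of both partners.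

Each number in a solvent rests on single points at the gas-phase geometries, in electronic energy at B3LYP-D3(BJ)/def2-SVP, and is set against the gas phase; the barrier is counted from the complex of the two partners; up to 0.5 kcal/mol counts as about the same. The calculation gives this step a barrier of 17.4 kcal/mol in the gas phase. The aryl group is attached to C5 by one single bond, and that bond stands unchanged in the product. The conductor-like model lowers the barrier by 3.8 kcal/mol in acetonitrile and lowers it by 1.8 kcal/mol in toluene. SMD lowers the barrier by 4.6 kcal/mol in acetonitrile and lowers it by 2.1 kcal/mol in toluene. The chlorine stays on C8 and the aryl group stays on C5, so these two substituents end on adjacent ring atoms. Between the conductor-like model and SMD the barrier differs most for acetonitrile: by 0.8 kcal/mol, SMD's being the lower. The charges are IAO charges. The labelled atoms are the ketene carbons C4 and C8, the formyl carbon C5 and the aldehyde oxygen O9; at them C8-C5 forms, C4-O9 forms, C8-C4 drops to a single bond and C5-O9 drops to a single bond. Signs aside, the labelled atoms bear 0.16 e less charge at the transition state than at the reactant end of the path. Of every 100 steps computed alike whose labelled atoms bear over 0.10 e less charge, signs aside, at the transition state, acetonitrile in the conductor-like model lowers the barrier in 31, leaves it about the same in 35 and raises it in 34: this step is one of the 31 with the lower barrier; in SMD acetonitrile lowers this step's barrier.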